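In `C=[C:5](C/[C:8](C)=[C:2](\N)O)[NH2:3]` the atom C5 is the inner carbon of a terminal double bond: it carries the amino nitrogen N3, the terminal methylene carbon and a methylene bridge. That bridge leads to C8, which bears a methyl group and is drawn with a double bond to C2. C2 in turn holds an amino group and a hydroxyl group. In the product `C=[C:5]1C[C:8]1(C)[C:2](N)(O)[NH2:3]` the nitrogen N3 stands on C2, beside the amino and hydroxyl groups already there. C5, the bridging methylene and C8 are now the members of a three-membered carbon ring, and the exocyclic double bond on C5 is kept. The bonds that must change can be read from this pair of drawings. C8-C5 forms and closes the small ring. C2-N3 forms, while C5-N3 breaks, so the amino group passes from one carbon to the other. C2-C8 drops to a single bond. At the saddle point the reacting atoms C5, C8, C2 and N3 form a ring of four atoms. The saddle point and the minima on both sides of it were optimised at B3LYP-D3(BJ)/def2-SVP in the gas phase; every other level enters as a single-point energy on those structures. How high does a saddle point of this kind stand above its reactant, and how does the answer read at each of the other levels? How does the product minimum stand against the reactant minimum? A convention comes before any energy: what follows is electronic energy at B3LYP-D3(BJ)/def2-SVP in the gas phase wherever nothing else is named, with each barrier counted from the minimum at the reactant end of the path. For the height of the step, the barrier in electronic energy above the minimum at the reactant end of the path in the gas phase, always with the saddle point and the minima on both sides as optimised at B3LYP-D3(BJ)/def2-SVP, comes to 79.5 kcal/mol at B3LYP-D3(BJ)/def2-SVP, 79.5 kcal/mol at B3LYP/def2-SVP, 77.9 kcal/mol at M06-2X/def2-TZVP and 76.5 kcal/mol at ωB97M-V/def2-TZVP.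

The reaction energies are taken in the same order of levels. At the level of the geometry the calculation gives a 24.3 kcal/mol reaction energy in electronic energy between the minima at the two ends of the path at B3LYP-D3(BJ)/def2-SVP in the gas phase. The single point that leaves the dispersion term aside yields a 24.8 kcal/mol reaction energy in electronic energy between the minima at the two ends of the path at B3LYP/def2-SVP//B3LYP-D3(BJ)/def2-SVP in the gas phase. Next comes a 19.8 kcal/mol reaction energy in electronic energy between the minima at the two ends of the path at M06-2X/def2-TZVP//B3LYP-D3(BJ)/def2-SVP in the gas phase. The fourth value is a 20.0 kcal/mol reaction energy in electronic energy between the minima at the two ends of the path at ωB97M-V/def2-TZVP//B3LYP-D3(BJ)/def2-SVP in the gas phase.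

The remaining matter is how each barrier stands against that of the geometry's own level. For the first single point, in electronic energy in the gas phase, the change from B3LYP-D3(BJ)/def2-SVP to B3LYP/def2-SVP//B3LYP-D3(BJ)/def2-SVP moves the barrier, counted from the minimum at the reactant end of the path, by 0.1 kcal/mol, which counts as about the same. For the second, in electronic energy in the gas phase, the change from B3LYP-D3(BJ)/def2-SVP to M06-2X/def2-TZVP//B3LYP-D3(BJ)/def2-SVP lowers the barrier, counted from the minimum at the reactant end of the path, by 1.6 kcal/mol. For the third, in electronic energy in the gas phase, the change from B3LYP-D3(BJ)/def2-SVP to ωB97M-V/def2-TZVP//B3LYP-D3(BJ)/def2-SVP lowers the barrier, counted from the minimum at the reactant end of the path, by 3.0 kcal/mol.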